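`Fc1ccccc1[N:4]1[C:9](c2ccccc2)=[CH:10][C:7](=[O:8])[C:1]1=[O:5]`

How high is the barrier of the step below, and what happens to it when the group on N4 changes from 2-fluorophenyl to pentafluorophenyl? The reactant is a five-membered ring, drawn for the 2-fluorophenyl member as `Fc1ccccc1[N:4]1[C:9](c2ccccc2)=[CH:10][C:7](=[O:8])[C:1]1=[O:5]`. Its ring atoms are N4, C9, C10, C7 and C1. C9 bears a phenyl group, while C7 and C1 bear the carbonyl oxygens O8 and O5. The pentafluorophenyl member, `Fc1c(F)c(F)c([N:4]2[C:9](c3ccccc3)=[CH:10][C:7](=[O:8])[C:1]2=[O:5])c(F)c1F`, differs in the aryl group on N4 and in nothing else. The 2-fluorophenyl ring has one fluorine next to the carbon bound to N4, and the pentafluorophenyl ring has fluorine at all five free positions.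

The step is `Fc1ccccc1[N:4]1[C:9](c2ccccc2)=[CH:10][C:7](=[O:8])[C:1]1=[O:5]>>Fc1ccccc1/[N:4]=[C:9](\c1ccccc1)[CH:10]=[C:7]=[O:8].[C-:1]#[O+:5]`, and the pentafluorophenyl member follows the same scheme. N4-C1 and C1-C7 break, and C1 leaves with O5 as carbon monoxide. N4-C9 rises to a double bond, C10-C9 drops to a single bond, C7-C10 rises to a double bond and C1-O5 rises to a triple bond. The varied group therefore sits directly on N4, an atom that loses one bond and gains another.

From the structures the forecaster reasoned that a pentafluorophenyl ring would pull electron density from N4 more strongly than a ring with one fluorine. It reasoned that weaker donation from N4 into C1 should weaken the N4-C1 bond and leave the reactant less stabilised. The electron-poor ring was expected to make the developing imine slightly less favourable. The forecaster concluded that the pentafluorophenyl member would have the lower barrier, and it guessed a figure for the gap.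

Barriers are counted from the minimum at the reactant end of the path; unless something else is named they are given in electronic energy, in the gas phase, at ωB97M-V/def2-TZVP//B3LYP-D3(BJ)/def2-SVP. The blind forecast that the pentafluorophenyl member would have the lower barrier holds: the barrier in electronic energy above the minimum at the reactant end of the path at ωB97M-V/def2-TZVP//B3LYP-D3(BJ)/def2-SVP in the gas phase for the pentafluorophenyl member, 38.1 kcal/mol, is lower than that for the 2-fluorophenyl member, 39.7 kcal/mol. On the size of the difference, the blind forecast of 2.0 kcal/mol for the gap by which the pentafluorophenyl member would lie below the other, both barriers taken in electronic energy above the minimum at the reactant end of the path at ωB97M-V/def2-TZVP//B3LYP-D3(BJ)/def2-SVP in the gas phase, came out 0.4 kcal/mol too large, which counts as a hit. Set side by side, the barrier in electronic energy above the minimum at the reactant end of the path at ωB97M-V/def2-TZVP//B3LYP-D3(BJ)/def2-SVP in the gas phase of the pentafluorophenyl member lies 1.6 kcal/mol below that of the 2-fluorophenyl member.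

Now the transition states: how far have N4-C1 and C1-C7 come, and what charge sits on N4, C1 and C7? By bond order is meant the Wiberg bond order in the IAO basis, by charge the IAO charge, at B3LYP-D3(BJ)/def2-SVP. The two members are about the same in the mean share of their change in bond order that the two breaking bonds have made, the charge on N4, the charge on C1, the charge on C7 and the synchronicity, all at the transition state. As for the position on the path, the transition state is late in both members.

The end of the step is the open chain plus carbon monoxide, and there the reaction energy in electronic energy between the minima at the two ends of the path at ωB97M-V/def2-TZVP//B3LYP-D3(BJ)/def2-SVP in the gas phase for the 2-fluorophenyl member, 24.0 kcal/mol, is higher than that for the pentafluorophenyl member, 22.2 kcal/mol.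

Last come the barriers at the level of the geometries. The 2-fluorophenyl member has a barrier of 40.6 kcal/mol in electronic energy above the minimum at the reactant end of the path at B3LYP-D3(BJ)/def2-SVP in the gas phase for the 2-fluorophenyl member. The pentafluorophenyl member has a barrier of 38.9 kcal/mol in electronic energy above the minimum at the reactant end of the path at B3LYP-D3(BJ)/def2-SVP in the gas phase for the pentafluorophenyl member.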